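Exam question: in `COC(=O)c1ccc([C-:9]([CH:4]=[CH2:5])[N+:7]#[C:3]C)cc1>>COC(=O)c1ccc([C:9]2=[CH:4][CH2:5][C:3](C)=[N:7]2)cc1`, what becomes of C3-C5, C9-C4, C3-N7, C4-C5 and C9-N7, and what barrier does the calculation give for the step? The step drawn here, read from left to right, is a 1,5-electrocyclisation of a C-vinyl nitrile ylide.

One new bond has to be made: C3-C5, which joins the two ends of the chain C5, C4, C9, N7, C3. None of the bonds along that chain has to be broken; each of the others changes in order or stays as drawn. C4-C5 drops to a single bond. C9-C4 rises to a double bond. C3-N7 is drawn as a triple bond in the reactant and as a double bond in the product. C9-N7 is drawn as a single bond on both sides of the arrow.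

The reactant `[CH2:5]=[CH:4][C-:9]([N+:7]#[C:3]C)c1ccc(C(=O)OC)cc1` is open-chain and neutral overall, with a formal negative charge on C9 and a formal positive charge on N7. C9 bears three groups: the vinyl group through C4, the nitrogen N7, and a benzene ring that carries a methyl ester group in the para position. C4 bears one hydrogen, and C5 is a methylene end with two hydrogens. N7 is bonded to C9 and C3 alone. C3 bears a methyl group and has N7 as its other partner.

The product `COC(=O)c1ccc([C:9]2=[CH:4][CH2:5][C:3](C)=[N:7]2)cc1` holds a new five-membered ring of C9, C4, C5, C3 and N7, and both formal charges are gone. In that ring C5 is a methylene carbon, C3 still bears its methyl group, and C9 still bears the benzene ring.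

Barriers from the reactant at its lowest located minimum, in electronic energy, in the gas phase, on geometries optimised at B3LYP-D3(BJ)/def2-SVP. At B3LYP-D3(BJ)/def2-SVP this step's barrier is 11.6 kcal/mol, at ωB97M-V/def2-TZVP 9.0 kcal/mol: a move by -2.6 kcal/mol. That move has a median of -2.7 kcal/mol in its class (66 steps computed alike) and runs from -3.4 kcal/mol to -2.2 kcal/mol in eight of ten: this step lies inside that span. Add the class's median to a barrier at B3LYP-D3(BJ)/def2-SVP: in eight of ten or more of these steps the sum lay within 0.7 kcal/mol of the barrier at ωB97M-V/def2-TZVP; on a next step of the class allow for as much. For this step too the sum came within the allowance: 8.9 kcal/mol, 0.1 kcal/mol from its barrier at ωB97M-V/def2-TZVP; taken as it is, the barrier at B3LYP-D3(BJ)/def2-SVP misses that at ωB97M-V/def2-TZVP by 2.6 kcal/mol; this step is itself among the 66 steps counted.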